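How much does the barrier of this ring opening depend on the calculation behind it, and what do I allow for on a next step of its kind?

Take the reaction as drawn, `O=[C:9]1[CH:1]=[C:7](C(F)(F)F)[C@@H:2]1c1ccoc1>>O=[C:9]=[CH:1]/[C:7](C(F)(F)F)=[CH:2]\c1ccoc1`, and look at the groups on the ring: C7 carries the trifluoromethyl group, C2 carries a furan ring and one hydrogen, C1 carries one hydrogen, and C9 carries the carbonyl oxygen. As drawn, from left to right, this step is an electrocyclic ring opening of a cyclobutenone to a vinylketene.

The reactant `O=[C:9]1[CH:1]=[C:7](C(F)(F)F)[C@@H:2]1c1ccoc1` has a ring of four carbons, running C9, C1, C7, C2 and back to C9. C1 and C7 share the ring's carbon-carbon double bond, C9 is the carbonyl carbon, and C2 is the one saturated ring atom, drawn as a stereocentre. The furan ring is joined to C2 through a carbon that is not adjacent to the furan oxygen.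

One bond breaks and no new link forms between separate atoms: C9-C2 breaks, and the ring opens. The remaining changes are changes of order along the same chain of carbons. C9-C1 rises to a double bond. C7-C2 rises to a double bond. C1-C7 drops to a single bond.

The product `O=[C:9]=[CH:1]/[C:7](=[CH:2]\c1ccoc1)C(F)(F)F` is an open chain with two new double bonds. C9 now bears its oxygen and C1 through double bonds, the ketene unit, while C2 bears the furan ring and its hydrogen and is doubly bound to C7, which keeps the trifluoromethyl group.

Barriers from the minimum at the reactant end of the path, in electronic energy, in the gas phase, on geometries optimised at B3LYP-D3(BJ)/def2-SVP. This step's barrier reads 25.7 kcal/mol at B3LYP-D3(BJ)/def2-SVP and 24.2 kcal/mol at B3LYP-D3(BJ)/def2-TZVP, a move by -1.5 kcal/mol. That move has a median of -1.4 kcal/mol in its class (95 steps computed alike) and runs from -1.9 kcal/mol to -1.1 kcal/mol in eight of ten: this step lies inside that span. Add the class's median to a barrier at B3LYP-D3(BJ)/def2-SVP: in eight of ten or more of these steps the sum lay within 0.5 kcal/mol of the barrier at B3LYP-D3(BJ)/def2-TZVP; on a next step of the class allow for as much. For this step too the sum came within the allowance: 24.3 kcal/mol, 0.1 kcal/mol from its barrier at B3LYP-D3(BJ)/def2-TZVP; taken as it is, the barrier at B3LYP-D3(BJ)/def2-SVP misses that at B3LYP-D3(BJ)/def2-TZVP by 1.5 kcal/mol; this step is itself among the 95 steps counted.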